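What can be read off before anything is computed? In `C[C:6](=[O:1])[C:10](C(F)(F)F)=[C:5]=[O:7]` the oxygen O1 is double-bonded to C6, and C6 carries a methyl group. C6 is joined to C10, which carries the trifluoromethyl group. C10 is double-bonded to the ketene carbon C5, and C5 is double-bonded to O7. The chain O1, C6, C10, C5 therefore has O1 at one end and C5 at the other, with the trifluoromethyl group one atom away from C5 and the methyl group one atom away from O1. The second molecule, `C[C:2]#[CH:3]`, is an alkyne: C2 carries a methyl group and C3 carries a hydrogen.

Which bonds have to form? There are two ways to join these molecules. One is drawn as `C[C:6](=[O:1])[C:10](C(F)(F)F)=[C:5]=[O:7].C[C:2]#[CH:3]>>C[c:6]1[o:1][c:2](C)[cH:3][c:5](=[O:7])[c:10]1C(F)(F)F`: O1-C2 forms and C5-C3 forms, which puts the substituted carbon at the acyl oxygen. The other is drawn as `C[C:6](=[O:1])[C:10](C(F)(F)F)=[C:5]=[O:7].C[C:2]#[CH:3]>>C[c:6]1[o:1][cH:3][c:2](C)[c:5](=[O:7])[c:10]1C(F)(F)F`: O1-C3 forms and C5-C2 forms, which puts the substituted carbon at the ketene carbon. Each product as drawn holds a six-membered ring. On both ways C6-C10 rises to a double bond, C2-C3 drops from a triple to a double bond, and O1-C6 and C10-C5 each drop to a single bond. What differs is the pairing of the chain ends with the alkyne carbons.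

What should one expect from the drawing alone? The forecaster reasoned that C5 would be the electrophilic end of the chain and O1 the nucleophilic end. It reasoned that the methyl group would push electron density toward C3, and that C3 would then pair with C5 and C2 with O1. The forecaster argued that the trifluoromethyl group near C5 would stand in the way of the methyl-bearing C2, and that the bare C3 would reach C5 with ease. The forecaster expected that both arguments would point to the substituted carbon at acyl oxygen path, and that this path would have the lower barrier by a clear margin.

What follows is electronic energy at ωB97M-V/def2-TZVP on geometries from B3LYP-D3(BJ)/def2-SVP in the gas phase wherever nothing else is named, with each barrier counted from the separated molecules. As to the two barriers, the blind forecast that the substituted carbon at acyl oxygen path would have the lower barrier holds: the barrier in electronic energy above the separated molecules at ωB97M-V/def2-TZVP//B3LYP-D3(BJ)/def2-SVP in the gas phase on the substituted carbon at ketene carbon path, 23.8 kcal/mol, is higher than that on the substituted carbon at acyl oxygen path, 19.1 kcal/mol. The blind forecast of 3.0 kcal/mol for the gap by which the substituted carbon at acyl oxygen path would lie below the other, both barriers taken in electronic energy above the separated molecules at ωB97M-V/def2-TZVP//B3LYP-D3(BJ)/def2-SVP in the gas phase, came out 1.7 kcal/mol too small, which counts as a hit.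

What has to be stated next is the separation itself. The barrier in electronic energy above the separated molecules at ωB97M-V/def2-TZVP//B3LYP-D3(BJ)/def2-SVP in the gas phase of the substituted carbon at acyl oxygen path lies 4.7 kcal/mol below that of the substituted carbon at ketene carbon path. The substituted carbon at acyl oxygen path is favoured over the substituted carbon at ketene carbon path, of the paths computed. Do the two products differ in energy as well? The reaction energy in electronic energy between the separate, relaxed molecules of the two sides at ωB97M-V/def2-TZVP//B3LYP-D3(BJ)/def2-SVP in the gas phase on the substituted carbon at ketene carbon path, -55.1 kcal/mol, is higher than that on the substituted carbon at acyl oxygen path, -57.1 kcal/mol.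

A barrier says nothing yet about what the atoms are doing at the top. What does each saddle point look like? Take the substituted carbon at acyl oxygen path. Its saddle point has lengths of 2.36 Å for O1-C2 and 1.97 Å for C5-C3 at the transition state of the substituted carbon at acyl oxygen path. Lengths alone leave open how far each bond has come. For that question, the bond orders are of Wiberg's kind, in the IAO basis, at B3LYP-D3(BJ)/def2-SVP. On this measure, O1-C2 stands at 10% of its change in bond order at the transition state of the substituted carbon at acyl oxygen path, and C5-C3 stands at 37% of its change in bond order. At the transition state of the substituted carbon at acyl oxygen path, C5-C3 is further along than O1-C2.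

The same questions go to the substituted carbon at ketene carbon path. Its saddle point has lengths of 2.19 Å for O1-C3 and 2.05 Å for C5-C2 at the transition state of the substituted carbon at ketene carbon path. Here O1-C3 stands at 18% of its change in bond order, and C5-C2 stands at 34% of its change in bond order. At the transition state of the substituted carbon at ketene carbon path, O1-C3 is less advanced than C5-C2. Where do the two saddle points stand between the reactants and the products? The transition state is early in both paths.

One check remains for a sceptic: what do the barriers look like at the level used for the geometries? The barrier in electronic energy above the separated molecules at B3LYP-D3(BJ)/def2-SVP in the gas phase on the substituted carbon at acyl oxygen path, 12.0 kcal/mol, is lower than that on the substituted carbon at ketene carbon path, 16.4 kcal/mol.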